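The question is how high the barrier of the step `CN(C)[C@@H]1[C@@H](C=O)[C@@H:3]2[CH:2]=[N:4][C@H:1]1[N:8]=[N:7]2>>CN(C)[C@@H]1[C@@H](C=O)[CH:3]=[CH:2][N:4]=[CH:1]1.[N:7]#[N:8]` stands, how long C3-N7 and N8-C1 are at its transition state, and where that transition state lies on the path.

The step drawn here, read from left to right, is a retro-Diels-Alder loss of dinitrogen from the bridged adduct of an azine and an alkene or allene.

The forecaster could see the structures, the bonds that change, the level and the medium; it could see no number of the calculation. The structures say this much. The reactant is a six-membered ring of C1, N4, C2, C3 and two further carbons, one bearing the formyl group and the other the dimethylamino group. The carbon with the formyl group is joined to C3, and the carbon with the dimethylamino group is joined to C1. A bridge of N7 and N8, joined by a double bond, spans the ring from C3 to C1. N4 is double-bonded to C2 in the reactant. C1 is bonded to both N4 and N8, while C3 is bonded to C2 and N7. In the step C3-N7 and N8-C1 break, and N7 and N8 leave as dinitrogen. C3-C2 rises to a double bond, C1-N4 rises to a double bond, and N4-C2 drops to a single bond. The ring left behind keeps all six of its atoms, with both groups still on their carbons.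

From these structures the forecaster reasoned that both bonds would lengthen in the same transition state. It thought that the conjugation growing in the ring should stabilise that transition state, and that the barrier should therefore stay below that of a saturated analogue. The forecaster argued that the two bonds should differ. It reasoned that the lone pair on N4 could push electron density into N8-C1, which should stretch that bond the more. The forecaster judged that C2 could give C3-N7 no such push, and it thought that the formyl group should hold that cleavage back as well. The forecaster assumed that the dimethylamino group would be too remote to matter. The forecaster concluded that N8-C1 should be clearly longer than C3-N7 at the transition state. The forecaster expected a strong driving force, since the nitrogen bridge would become the triple bond of dinitrogen. It inferred that the transition state should resemble the reactant and should therefore be early.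

Now the energy. Energies are given in electronic energy at PBE0-D3(BJ)/def2-TZVP//B3LYP-D3(BJ)/def2-SVP in the gas phase and a barrier is counted from the reactant at its lowest located minimum, unless something else is named. The climb out of the reactant comes to a 9.5 kcal/mol barrier above the reactant at its lowest located minimum, in electronic energy at PBE0-D3(BJ)/def2-TZVP//B3LYP-D3(BJ)/def2-SVP in the gas phase. The blind forecast of 27.0 kcal/mol for the barrier in electronic energy above the reactant at its lowest located minimum at PBE0-D3(BJ)/def2-TZVP//B3LYP-D3(BJ)/def2-SVP in the gas phase turned out 17.5 kcal/mol too high. The step as drawn comes with a -26.4 kcal/mol reaction energy between the separate, relaxed molecules of the two sides, in electronic energy at PBE0-D3(BJ)/def2-TZVP//B3LYP-D3(BJ)/def2-SVP in the gas phase. The structure at the top of the climb has a single imaginary frequency of 501i cm-1. The path runs in one stage.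

How long are the breaking bonds at that point? The calculation starts from C3-N7 measuring 1.52 Å at the reactant end of the path and arrives at C3-N7 measuring 1.89 Å at the transition state. The forecast of 2.05 Å for C3-N7 turned out 0.16 Å too long. The other bridge bond has N8-C1 measuring 1.50 Å at the reactant end of the path and N8-C1 measuring 1.74 Å at the transition state. The forecast of 2.30 Å for N8-C1 turned out 0.56 Å too long. Side by side, N8-C1 at the transition state, 1.74 Å, is shorter than C3-N7, 1.89 Å. The blind forecast that N8-C1 would be clearly the longer of the two does not hold.

The third part of the question concerns how far the bonds have changed. The bond orders are of Wiberg's kind, in the IAO basis and the charges are IAO charges, at B3LYP-D3(BJ)/def2-SVP. The two breaking bonds show a C3-N7 bond order of 0.54 at the transition state and an N8-C1 bond order of 0.63. Inside the ring the calculation has a C3-C2 bond order of 1.26, a C1-N4 bond order of 1.24 and an N4-C2 bond order of 1.58. The departing nitrogen pair has an N7-N8 bond order of 2.32. Counted as progress, C3-N7 has covered 41% of the way to its product bond order, and N8-C1 has covered 33% of the way to its product bond order. On average the two breaking bonds stand at 37% of their change in bond order. As for the motion over the top, C3-N7 makes up 60% of the stretching of the two breaking bonds in the imaginary mode, and N8-C1 makes up 40% of the stretching of the two breaking bonds in the imaginary mode.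

That leaves the position of the transition state on the path. The blind forecast that the transition state would be early holds: the saddle point is early. This step's reaction energy is better taken from ωB97M-V/def2-TZVP, which on the same geometries gives -34.1 kcal/mol.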